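Notes to self on the ethane loss from `CCCNNC`. What the forecaster could see: the drawn structures, the list of changing bonds, the method and the medium. What it could not see: any energy, any distance, any bond order of the calculation.

The labelled reaction is `C[NH:4][NH:9][CH2:1][CH2:7]C>>C/[N:4]=[NH+:9]\[CH2-:1].C[CH3:7]`. Reading it off the drawing: H4 sits on N4, the nitrogen that also carries a methyl group. N4 is bonded to N9, N9 to C1, and C1 to C7, which is the methylene of the ethyl end. In the step, N4-H4 breaks, C1-C7 breaks, and C7-H4 forms, so C7 leaves with its methyl group and H4 as `C[CH3:7]`. What stays is `[CH2-:1]/[NH+:9]=[N:4]\C`, drawn with a formal negative charge on C1, a formal positive charge on N9 and a double bond between N9 and N4. The reacting atoms H4, N4, N9, C1 and C7 close a ring of five at the transition state.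

Now the forecast. The forecaster reasoned that the cyclic arrangement would be tighter than the roomier one of an ordinary retro-ene step. It reasoned that the hydrogen would have to bridge a long gap between a nitrogen and a carbon that are not bonded to each other. The forecaster judged the driving force to be poor, since cutting a saturated carbon-carbon bond to expel an alkane should cost a lot. The forecaster thought the remaining fragment would be charge-separated, with a carbanion at one end that could lean only on the neighbouring nitrogen-nitrogen double bond. It reasoned that the methyl group on nitrogen would do nothing for that carbanion. In the forecaster's view the absence of a solvent should make such a charge-separated product especially costly. From this the forecaster concluded that the barrier should lie above that of typical pericyclic fragmentations. It also expected a transition state that would look like the products. The carbon-carbon distance should then be stretched beyond a single bond, and the new carbon-hydrogen distance was expected to be only somewhat beyond a normal one.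

On to the calculation, geometry before energy. For reference, the starting minimum has a C1-C7 distance of 1.54 Å at the reactant end of the path and an N4-H4 distance of 1.02 Å. At the saddle point the optimised structure has a C1-C7 distance of 2.50 Å at the transition state. On this breaking bond, the forecast of 2.25 Å for C1-C7 is 0.25 Å shorter than the calculated value. The bond that takes up the hydrogen comes with a C7-H4 distance of 1.45 Å, against a C7-H4 distance of 1.10 Å at the product end of the path. The blind forecast of 1.45 Å for C7-H4 at the transition state is exactly the calculated value and counts as a hit. The hydrogen's old bond is found with an N4-H4 distance of 1.26 Å.

Next question: how far has each bond come? A convention for this: by bond order is meant the Wiberg bond order in the IAO basis, by charge the IAO charge, at B3LYP-D3(BJ)/def2-SVP. The saddle point shows C7-H4 with a bond order of 0.43 at the transition state, C1-C7 with a bond order of 0.37 and N4-H4 with a bond order of 0.50. The two bonds of the remaining skeleton are C1-N9 with a bond order of 1.39 and N9-N4 with a bond order of 1.10. Put as progress, C1-C7 has covered 63% of the way to its product bond order, and N4-H4 has covered 45% of the way to its product bond order. For the new bond, C7-H4 has covered 45% of the way to its product bond order. On average the three forming and breaking bonds stand at 51% of their change in bond order. Regarding the place of the saddle point along the path, the blind forecast that the transition state would be late does not hold: the transition state is central. Also worth noting for the profile: the path runs in one stage.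

Charges on the leaving carbon, for my own picture of it: the calculation assigns a charge of -0.24 e on C7 at the reactant end of the path and a charge of -0.42 e on C7 at the transition state.

Finally the energies. The convention: what follows is electronic energy at ωB97M-V/def2-TZVP on geometries from B3LYP-D3(BJ)/def2-SVP in the gas phase wherever nothing else is named, with each barrier counted from the minimum at the reactant end of the path. Between the two ends the calculation finds a reaction energy of 29.8 kcal/mol in electronic energy between the minima at the two ends of the path at ωB97M-V/def2-TZVP//B3LYP-D3(BJ)/def2-SVP in the gas phase. The climb to the saddle point comes out as a 79.3 kcal/mol barrier in electronic energy above the minimum at the reactant end of the path at ωB97M-V/def2-TZVP//B3LYP-D3(BJ)/def2-SVP in the gas phase. For that height, the blind forecast of 68.0 kcal/mol for the barrier in electronic energy above the minimum at the reactant end of the path at ωB97M-V/def2-TZVP//B3LYP-D3(BJ)/def2-SVP in the gas phase lies 11.3 kcal/mol under the calculated value.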